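Bonds that have to be made and broken in `CO[C@@:4]12[CH:11]=[CH:1][C@@H:5]([O:7][C:10]1=O)[C:9](SC)=[CH:3]2>>CO[c:4]1[cH:11][cH:1][cH:5][c:9](SC)[cH:3]1.O=[C:10]=[O:7]`: C4-C10 and C5-O7 break, and no bond forms between atoms that were apart. The step drawn here, read from left to right, is a retro-Diels-Alder loss of carbon dioxide from the bicyclic adduct of a 2-pyrone and an alkyne. The left side is one molecule, a bicyclic lactone: a six-membered carbocycle with two double bonds, spanned across two opposite ring atoms by an ester bridge of two atoms. Those bridgeheads are C4 and C5, and the bridge runs through C10 and O7. C4 carries the methoxy group and C5 a hydrogen. C10 is the carbonyl carbon of the ester, and O7 is its ring oxygen. The methylthio group stands on C9, one end of the C3-C9 double bond. The right side is two molecules. One is `CO[c:4]1[cH:11][cH:1][cH:5][c:9](SC)[cH:3]1`, a benzene ring with its two groups meta to each other. The other is carbon dioxide, `O=[C:10]=[O:7]`, made of C10, O7 and the carbonyl oxygen, and in it O7-C10 rises to a double bond. Around the carbocycle, C4-C11, C4-C3, C1-C5 and C5-C9 gain double-bond character. C11-C1 and C3-C9, the double bonds of the adduct, are bonds of the benzene ring on the product side. The two reaction energies told here are taken between the separate, relaxed molecules of the two sides, as the product side's energy less the reactant side's; energies, geometries and harmonic frequencies alike come from B3LYP-D3(BJ)/def2-SVP, gas phase; in this class one molecule becomes two; each species counts as an ideal gas at 1 atm, 298.15 K. The electronic reaction energy of this step, -51.2 kcal/mol, becomes -64.2 kcal/mol in free energy: the correction amounts to -13.0 kcal/mol. -12.4 kcal/mol is the entropy term by itself: splitting one molecule into two trades vibration for translation and rotation; the rest of the correction, -0.6 kcal/mol, is zero-point energy and thermal enthalpy. For the 8,144 computed steps of whatever class in which one molecule becomes two, the largest with 24 non-hydrogen atoms, the median correction is -15.1 kcal/mol, four in five from -17.1 kcal/mol to -13.3 kcal/mol; so a step of no known class is estimated by its electronic reaction energy less 15.1 kcal/mol, with 2.0 kcal/mol as the margin. That margin comes from the steps counted, most of which lose a small molecule, and does not hold for every class: many steps that split a molecule take off about 18 kcal/mol. For the 367 steps counted in this class alone the correction has a median of -13.5 kcal/mol and spans -14.4 kcal/mol to -12.9 kcal/mol in four cases of five; this step's own correction lies inside that range. The reaction energy in free energy of a further step of this class is estimated by its electronic reaction energy less 13.5 kcal/mol, the margin being 0.9 kcal/mol, as far as that range reaches from the median; both margins are on the correction between the two kinds of energy, neither on the level's own error. Worked on this step, the rule by the count of molecules gives -66.3 kcal/mol; computed: -64.2 kcal/mol; 2.1 kcal/mol apart, outside the count's margin of 2.0 kcal/mol. The class's rule yields -51.2 kcal/mol less 13.5 kcal/mol, that is -64.7 kcal/mol, and leaves 0.5 kcal/mol to the computed -64.2 kcal/mol: inside the class's margin of 0.9 kcal/mol; here the class's rule comes nearer.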